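Question: which bonds change when a ketene bearing an ethyl group meets a ketene bearing two methyl groups, and how high is the barrier of that step?

Each molecule ends in a carbon-oxygen double bond, and the carbon of that group carries a second double bond to a substituted carbon: an ethyl group and one hydrogen sit on that carbon in the one molecule, two methyl groups in the other. The reaction as drawn is `CC[CH:7]=[C:4]=O.C[C:5](C)=[C:9]=O>>CC[C@H:7]1[C:4](=O)[C:5](C)(C)[C:9]1=O`. As drawn, from left to right, this step is a [2+2] cycloaddition of two ketenes to a cyclobutane-1,3-dione.

In the ethyl ketene, C7 carries the ethyl group and the hydrogen, C4 carries the oxygen, and a double bond joins C7 and C4. In the dimethyl ketene, C5 carries both methyl groups, C9 carries the oxygen, and a double bond joins C5 and C9. All four reacting atoms are carbon, and neither oxygen takes part in a new bond.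

Two bonds form between the molecules. C7-C9 forms, joining the ethyl-bearing carbon of one ketene to the oxygen-bearing carbon of the other. C4-C5 forms in the same step, joining the oxygen-bearing carbon of the ethyl ketene to the methyl-bearing carbon of its partner. C7-C4 drops to a single bond, and C5-C9 drops to a single bond. Both carbon-oxygen double bonds stay as drawn, and no atom leaves.

The product holds one new four-membered ring of carbon atoms with two ketone groups. C7 now bears the ethyl group, the hydrogen and two ring bonds, and despite the mark drawn there it is not a stereocentre, as its two ring branches differ only in their labels. C5 bears both methyl groups and two ring bonds. C4 and C9 are ketone carbons, each lying between C7 and C5.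

B3LYP-D3(BJ)/def2-SVP for energies, geometries and harmonic frequencies alike, ideal gases at 298.15 K and 1 atm each; in this class two molecules meet at the saddle point, and barriers count from the separated molecules. Added here are the changes in zero-point energy and thermal enthalpy and the entropy term, which is minus the temperature times the change in entropy. A correction of +14.1 kcal/mol leads from 16.5 kcal/mol in electronic energy to 30.6 kcal/mol in free energy. Two molecules become one unit at the saddle point, so free motion turns into vibration: the entropy term alone comes to +13.7 kcal/mol. 99 reactions counted for the class: a median correction of +13.8 kcal/mol, four in five between +12.9 kcal/mol and +14.7 kcal/mol; here it lies inside that range. Among these reactions a correction of +13.8 kcal/mol brought the electronic barrier to the one in free energy, within a margin of 0.9 kcal/mol, in at least four cases in five. 16.5 kcal/mol plus 13.8 kcal/mol makes 30.3 kcal/mol; computed: 30.6 kcal/mol; the gap, 0.3 kcal/mol, lies inside the margin.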